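`C[Si](C)(C)/[CH:4]=[C:3](Cl)/[CH:7]=[CH:6]\[CH:9]=[CH:11]/[CH3:5]`

The drawn reactant carries a trimethylsilyl group on C4 and a chlorine on the neighbouring C3. At the other end of the chain stands C5, a methyl carbon joined to C11. Between C4 and C5 the chain runs through C3, C7, C6, C9 and C11, and it holds three double bonds: C3-C4, C6-C7 and C11-C9. The step as drawn is `C[Si](C)(C)/[CH:4]=[C:3](Cl)/[CH:7]=[CH:6]\[CH:9]=[CH:11]/[CH3:5]>>C[Si](C)(C)[CH2:4]/[C:3](Cl)=[CH:7]\[CH:6]=[CH:9]/[CH:11]=[CH2:5]`. The step drawn here, read from left to right, is a [1,7]-sigmatropic hydrogen shift.

H5-C5 breaks and H5-C4 forms. C3-C4 drops to a single bond, and so do C6-C7 and C11-C9. C7-C3 rises to a double bond, and so do C9-C6 and C5-C11. In the product C4 is saturated and C5 is a methylene end.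

From these structures one would expect a single stage through one saddle, with no intermediate. The forecaster reasoned that H5 would be shared between C4 and C5 at the transition state. The forecaster assumed that the pi system would be delocalized over all seven carbons at that point. It judged that the substituents would alter the barrier only mildly. The main cost was thought to lie in the helical geometry of the transition state. The forecaster argued that both bond changes would involve the same hydrogen, so neither should run clearly ahead of the other. A roughly symmetric position of H5 should then mean a central transition state. The forecaster reasoned that a nearly thermoneutral step would favour a central transition state as well.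

For the path itself, unless something else is named, an energy here is an electronic energy at B3LYP-D3(BJ)/def2-SVP in the gas phase, and a barrier is counted from the minimum at the reactant end of the path. The bond orders are of Wiberg's kind, in the IAO basis. The bonds to watch are H5-C4 and H5-C5. At 24% of the stretch of the path in which the bonds change the electronic energy at B3LYP-D3(BJ)/def2-SVP in the gas phase is 14.7 kcal/mol above the minimum at the reactant end of the path, with H5-C4 at 1.50 Å (bond order 0.29), H5-C5 at 1.25 Å (0.61).

Where does the transition state lie? The transition state lies at 29% of the stretch of the path in which the bonds change. The blind forecast that the transition state would be central holds: judged by how far the bond changes have come, the transition state is central. At that saddle point the calculation gives a barrier of 16.7 kcal/mol in electronic energy above the minimum at the reactant end of the path at B3LYP-D3(BJ)/def2-SVP in the gas phase. Beside it stands a barrier of 23.8 kcal/mol in electronic energy above the minimum at the reactant end of the path at ωB97M-V/def2-TZVP//B3LYP-D3(BJ)/def2-SVP in the gas phase. For the height of the climb, the blind forecast of 23.0 kcal/mol for the barrier in electronic energy above the minimum at the reactant end of the path at B3LYP-D3(BJ)/def2-SVP in the gas phase was 6.3 kcal/mol too high.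

How do H5-C5 and H5-C4 stand at the transition state? At the transition state, H5-C5 and H5-C4 are about equally far along. H5-C5 reaches half of its change at 28% of the stretch of the path in which the bonds change, and H5-C4 reaches half of its change at 29% of that stretch. As for the sequence of these two bonds, the blind forecast that the two bonds would change together along the path is left without a verdict here. The forecast that the path would run in one stage holds: the path has a single stage.

Beyond the saddle point the atoms to look at are again H5, C4 and C5. At 95% of the stretch of the path in which the bonds change the electronic energy at B3LYP-D3(BJ)/def2-SVP in the gas phase is 6.2 kcal/mol above the minimum at the reactant end of the path, with H5-C4 at 1.11 Å (bond order 0.87), H5-C5 at 2.14 Å (0.04). The point at 95% of that stretch is not the path's end: its energy stands 3.6 kcal/mol above the minimum at the product end of the path. The step has a 2.6 kcal/mol reaction energy in electronic energy between the minima at the two ends of the path at B3LYP-D3(BJ)/def2-SVP in the gas phase. A path's ends need not be the lowest conformers: between the lowest located minima of the two sides, ωB97M-V/def2-TZVP gives an electronic reaction energy of -2.5 kcal/mol, so the reaction as a whole is downhill.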